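Look for the bonds to make and break, by their atom labels, in this reaction: `COC(=O)[CH:8]=[N+:7]=[N-:3].COC[C:4](C)=[S:6]>>COC[C@:4]1(C)[N:3]=[N:7][C@@H:8](C(=O)OC)[S:6]1`. As drawn, from left to right, this step is a 1,3-dipolar cycloaddition of a diazo compound to a thiocarbonyl group.

What are the two molecules on the left? The first is `COC(=O)[CH:8]=[N+:7]=[N-:3]`, a methyl ester. Its C8 carries one hydrogen, the ester group and the diazo chain, in which N7 bears the formal positive charge and the terminal N3 bears the formal negative one. The second is `COC[C:4](C)=[S:6]`, a thioketone. Its C4 is double-bonded to S6 and also carries a methyl group and a methoxymethyl group.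

And on the right? You find one molecule, `COC[C@:4]1(C)[N:3]=[N:7][C@@H:8](C(=O)OC)[S:6]1`, with a five-membered ring of C4, N3, N7, C8 and S6, and no formal charges.

Which bonds are new? C8-S6 forms, and N3-C4 forms. Which are gone? No bond breaks outright. C8-N7 drops to a single bond, and S6-C4 drops to a single bond.

What sits at the reacting atoms in the ring? C8 carries its hydrogen and the ester group, and C4 carries the methyl and methoxymethyl groups. Both carbons are stereocentres as drawn, and N3 and N7 share a double bond.

All energies are electronic energies in the gas phase; the geometries come from B3LYP-D3(BJ)/def2-SVP and stay the same at both levels; a reaction energy is the difference between the separate, relaxed molecules of the two sides. The reaction energy of this step is -24.4 kcal/mol at B3LYP-D3(BJ)/def2-SVP, -19.5 kcal/mol at B3LYP-D3(BJ)/def2-TZVP; that is a shift of +4.9 kcal/mol. Over 71 counted steps of this class, the median shift is +3.5 kcal/mol and eight of ten fall between +2.7 kcal/mol and +4.6 kcal/mol; among those counted, this step lies over that span. For a further step in this class, add 3.5 kcal/mol to its reaction energy at B3LYP-D3(BJ)/def2-SVP to estimate the one at B3LYP-D3(BJ)/def2-TZVP, allowing 1.1 kcal/mol, that span's farthest reach from its median; it is the shift's spread that the margin measures: how near either level comes to the true value is another matter. Worked on this step, -24.4 kcal/mol plus 3.5 kcal/mol makes -20.9 kcal/mol, against -19.5 kcal/mol at B3LYP-D3(BJ)/def2-TZVP; the two values lie 1.4 kcal/mol apart, outside the margin. For steps of this kind the more reliable ωB97M-V/def2-TZVP puts the reaction energy about 9 kcal/mol lower than B3LYP-D3(BJ)/def2-TZVP does, which would make it about -28 kcal/mol for this step.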